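Question: what is "the barrier" of this step, and how does its value depend on the kind of energy quoted?

In `CC(=O)O/[CH:2]=[CH:4]/[CH:1]=[CH2:3].c1ccc([CH:7]=[S:8])cc1>>CC(=O)O[C@@H:2]1[CH:4]=[CH:1][CH2:3][C@@H:7](c2ccccc2)[S:8]1`, an acetoxy group sits on C2, one end of the diene, and the other end, C3, is a methylene carbon. A phenyl group sits on C7, the carbon of the carbon-sulfur double bond, and S8 is bonded to C7 alone. As drawn, from left to right, this step is a hetero-Diels-Alder reaction of a diene with a thiocarbonyl compound. Two bonds form, C3-C7 and C2-S8, and the product holds a ring of six atoms. C1-C4 rises to a double bond, C3-C1 and C4-C2 drop to single bonds, and C7-S8 drops to a single bond. The saddle point between the two ends is exo, with phenyl as the reference group.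

How high is that saddle point, and which number deserves the name? What follows is electronic energy at ωB97M-V/def2-TZVP on geometries from B3LYP-D3(BJ)/def2-SVP in the gas phase, with each barrier counted from the separated molecules, wherever nothing else is named. The first number for this saddle point is an 8.8 kcal/mol barrier at ωB97M-V/def2-TZVP//B3LYP-D3(BJ)/def2-SVP in the gas phase, in electronic energy, above the separated molecules.

What does zero-point energy make of it? With zero-point energy the step has a 10.2 kcal/mol barrier at ωB97M-V/def2-TZVP//B3LYP-D3(BJ)/def2-SVP in the gas phase, in electronic energy with zero-point energy, above the separated molecules.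

The enthalpy of activation is the enthalpy of the saddle point minus that of the separated molecules, the heat that must go in to reach the saddle point at constant pressure. The step has a 9.6 kcal/mol barrier at ωB97M-V/def2-TZVP//B3LYP-D3(BJ)/def2-SVP in the gas phase, in enthalpy, above the separated molecules. Going from electronic energy to enthalpy at B3LYP-D3(BJ)/def2-SVP in the gas phase moves the barrier, counted from the separated molecules, by 0.8 kcal/mol: the two values count as about the same.

And free energy? The calculation assigns the step a 24.0 kcal/mol barrier at ωB97M-V/def2-TZVP//B3LYP-D3(BJ)/def2-SVP in the gas phase, in free energy (harmonic, 1 atm), above the separated molecules. Going from electronic energy to free energy (harmonic, 1 atm) at B3LYP-D3(BJ)/def2-SVP in the gas phase raises the barrier, counted from the separated molecules, by 15.2 kcal/mol.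

What does the treatment of the low modes do? Treated after Grimme, they give a 24.9 kcal/mol barrier at ωB97M-V/def2-TZVP//B3LYP-D3(BJ)/def2-SVP in the gas phase, in free energy (low modes after Grimme, 1 atm), above the separated molecules.

The standard state is the remaining choice. Its change brings a 22.1 kcal/mol barrier at ωB97M-V/def2-TZVP//B3LYP-D3(BJ)/def2-SVP in the gas phase, in free energy (harmonic, 1 M), above the separated molecules in the harmonic treatment and a 23.0 kcal/mol barrier at ωB97M-V/def2-TZVP//B3LYP-D3(BJ)/def2-SVP in the gas phase, in free energy (low modes after Grimme, 1 M), above the separated molecules in the Grimme treatment.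

Where does the step lead? The step has a -35.4 kcal/mol reaction energy at ωB97M-V/def2-TZVP//B3LYP-D3(BJ)/def2-SVP in the gas phase, in electronic energy, between the minima at the two ends of the path. It has a -27.8 kcal/mol reaction energy at B3LYP-D3(BJ)/def2-SVP in the gas phase, in electronic energy, between the minima at the two ends of the path.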